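`Cl[c:1]1o[cH:6][cH:9][cH:4]1.O=C1C=CC(=O)[CH:7]=[C:2]1Cl`

Two new carbon-carbon bonds have to be made here, C1-C2 and C6-C7, and as drawn no bond has to be broken outright. The diene is the chlorofuran `Cl[c:1]1o[cH:6][cH:9][cH:4]1`, and its partner is the chloroquinone `O=C1C=CC(=O)[CH:7]=[C:2]1Cl`. C1 carries the chlorine of the furan, and C2 carries the chlorine of the quinone, so the bond C1-C2 joins two carbons that each bear a chlorine. C6 and C7 each bear a hydrogen. Inside the furan, C1-C4 drops to a single bond and C9-C6 drops to a single bond, while C4-C9 rises to a double bond. On the quinone side, C2-C7 drops to a single bond. The result is the oxygen-bridged adduct `O=C1C=CC(=O)[C@@]2(Cl)[C@@H]1[C@H]1C=C[C@]2(Cl)O1`. At the saddle point the reacting atoms form a ring of six, and the approach is endo.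

The saddle point and the minima on both sides were optimised at B3LYP-D3(BJ)/def2-SVP in the gas phase. The two remaining levels are single points on those geometries. A barrier quoted for this step always belongs to some level. How large is the change in the number when the level is exchanged? Which way does each change go?

A convention is needed before any energy: barriers are counted from the separated molecules; unless something else is named they are given in electronic energy, in the gas phase, at B3LYP-D3(BJ)/def2-SVP.

The shifts come ahead of the barriers. Keeping the basis set and exchanging the method gives one of them: set against B3LYP-D3(BJ)/def2-SVP, B3LYP/def2-SVP//B3LYP-D3(BJ)/def2-SVP raises the barrier, counted from the separated molecules, by 13.1 kcal/mol, both in electronic energy in the gas phase. Keeping the method and exchanging the basis set gives the other: set against B3LYP-D3(BJ)/def2-SVP, B3LYP-D3(BJ)/def2-TZVP//B3LYP-D3(BJ)/def2-SVP raises the barrier, counted from the separated molecules, by 4.1 kcal/mol, both in electronic energy in the gas phase.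

Now the barriers themselves, beginning with the level of the geometry. For that level the calculation finds a barrier in electronic energy above the separated molecules at B3LYP-D3(BJ)/def2-SVP in the gas phase that comes to 13.8 kcal/mol. The single point with the exchanged method yields a barrier in electronic energy above the separated molecules at B3LYP/def2-SVP//B3LYP-D3(BJ)/def2-SVP in the gas phase that comes to 26.9 kcal/mol. With the other basis set the result is a barrier in electronic energy above the separated molecules at B3LYP-D3(BJ)/def2-TZVP//B3LYP-D3(BJ)/def2-SVP in the gas phase that comes to 17.9 kcal/mol.

What about the energy of the adduct against the two starting molecules? The level of the geometry returns a reaction energy of -5.0 kcal/mol in electronic energy between the separate, relaxed molecules of the two sides at B3LYP-D3(BJ)/def2-SVP in the gas phase. Next comes a reaction energy of 7.5 kcal/mol in electronic energy between the separate, relaxed molecules of the two sides at B3LYP/def2-SVP//B3LYP-D3(BJ)/def2-SVP in the gas phase. The remaining single point has a reaction energy of 0.6 kcal/mol in electronic energy between the separate, relaxed molecules of the two sides at B3LYP-D3(BJ)/def2-TZVP//B3LYP-D3(BJ)/def2-SVP in the gas phase. Outside that comparison, for steps of this kind the more reliable ωB97M-V/def2-TZVP puts the reaction energy about 10 kcal/mol lower than B3LYP-D3(BJ)/def2-TZVP does, which would make it about -9 kcal/mol for this step. In electronic energy the step is therefore downhill, not uphill. ωB97M-V/def2-TZVP also gives this step a barrier of 17.3 kcal/mol.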